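I begin with the drawing, before anything has changed. The first side holds two molecules. One is `C[C-]=[N+]=N`, with labels `C[C-:2]=[N+:3]=[NH:9]`. It has a methyl group on carbon C2, and C2 is drawn with a negative formal charge and a double bond to N3. N3 carries the positive formal charge and a second double bond to the terminal nitrogen N9, which bears one hydrogen of its own. This is a three-atom chain of carbon, nitrogen and nitrogen, with the charges on its first two atoms. The other molecule is formic acid, `O=CO`, with labels `O=[CH:8][OH:7]`. Its carbon C8 bears the carbonyl oxygen, the hydroxyl oxygen O7 and the hydrogen H8.

Labels run through the whole chain; which of several like atoms carries a label into the next step is our convention and no finding. From the first structure to the last, by the labels: N9-H8, C8-N9, N3-C8 and C2-O7 are there at the end and were not at the start; N3-N9, C8-H8 and C8-O7 were there at the start and are not at the end.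

Which of these changes belongs to which step? What molecules stand at the joint between the two steps? How high is each barrier, and how far has each bond come at its saddle point?

In step 1 N9-H8 and C8-N9 form and N3-N9 and C8-H8 break. That is two bonds made and two broken, and the drawings show what it amounts to. In the reactants N9 is bonded to N3, and H8 is bonded to C8. In the products N9 is bonded to C8 and to the former H8, so the nitrogen unit now stands between the acid's carbon and the hydrogen that this carbon carried. The product side is two molecules. One is acetonitrile, `C[C:2]#[N:3]`, in which C2 and N3 are drawn with a triple bond and both formal charges are gone. The other is carbamic acid, `[NH2:9][C:8](=O)[OH:7]`, in which C8 carries the amino group built on N9, the carbonyl oxygen and the hydroxyl oxygen O7.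

What does this exchange cost?

At B3LYP-D3/TZVP in the gas phase, all energies are electronic energies, without zero-point or thermal corrections; a barrier counts from the side before its step, each molecule optimised on its own. Energies: the RGD1 data set's own, at B3LYP-D3/TZVP; bond orders and charges: ours, at B3LYP-D3(BJ)/def2-SVP on its geometries; the set tied each saddle point to its reaction by a trained classifier and reports no path followed from any of them at a DFT level.

For this step the calculation finds a barrier of 42.5 kcal/mol for step 1. Beside it stands a reaction energy of -69.0 kcal/mol for step 1. For the way back there is a reverse barrier of 111.5 kcal/mol for step 1.

How far has each of the four bonds come in the picture at the saddle point? A word on the measures: the charges are IAO charges and the bond orders are of Wiberg's kind, in the IAO basis, at B3LYP-D3(BJ)/def2-SVP on the data set's geometries. The two forming bonds show a bond order of 0.31 for N9-H8 at the saddle point of step 1 and a bond order of 0.33 for C8-N9. The two breaking bonds show a bond order of 0.44 for N3-N9 and a bond order of 0.59 for C8-H8. The bond that is drawn triple in acetonitrile has a bond order of 2.77 for C2-N3. In distances, the optimised structure has lengths of 1.39 Å for N9-H8 and 2.11 Å for C8-N9 and 1.88 Å for N3-N9 and 1.20 Å for C8-H8.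

Now the second step, whose reactants are these two molecules, acetonitrile and carbamic acid. In step 2 N3-C8 and C2-O7 form and C8-O7 breaks. Here two bonds are made and one is broken. In the reactants O7 is the hydroxyl oxygen on C8, and the nitrile carbon C2 is bonded to its methyl group and to N3 alone. The product is one molecule, `C/C(O)=N/C(N)=O`, with labels `C/[C:2](=[N:3]/[C:8](=O)[NH2:9])[OH:7]`. In it O7, with its hydrogen, is bonded to C2, and N3 is bonded to C8. C2 and N3 are drawn with a double bond. C8 holds its carbonyl oxygen and the amino group on N9. Read as a whole, the acid has been split into its hydroxyl group and its carbamoyl group, and the two have added across the triple bond of the nitrile, one at each atom.

What does the saddle point of such an addition look like? The reacting atoms C2, N3, C8 and O7 form a ring of four atoms there. The two forming bonds show a bond order of 0.39 for N3-C8 at the saddle point of step 2 and a bond order of 0.48 for C2-O7. The breaking bond shows a bond order of 0.46 for C8-O7, and the nitrile bond has a bond order of 2.30 for C2-N3. The distances in this ring are lengths of 1.91 Å for N3-C8 and 1.76 Å for C2-O7 and 1.79 Å for C8-O7.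

And the price? The climb comes out as a barrier of 55.5 kcal/mol for step 2. With it comes a reaction energy of -21.4 kcal/mol for step 2. The way back has a reverse barrier of 76.8 kcal/mol for step 2.

The last side is reached, and the two steps can be laid on one scale.

The numbers do not say that a molecule would take this road: the data set holds each step as an entry of its own, and the joining is ours: one entry's product side is the next entry's reactant side, and its energies in the two entries agree within 0.05 kcal/mol.

The first group of numbers is about the barriers and where their saddle points stand. The largest barrier, 55.5 kcal/mol, is step 2's, and no rise to a later saddle point is larger: judged by electronic energy, step 2 is the slowest step of this chain. The slowest step of this chain is not its highest point: step 2 has the largest barrier, and the highest point is the saddle point of step 1. The products of step 1 lie 69.0 kcal/mol below the starting molecules; step 2's barrier is 55.5 kcal/mol; so its saddle point lies 13.5 kcal/mol below the starting molecules.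

The second group is about the two extremes of this road, its bottom and its top. This chain ends 90.4 kcal/mol below the starting molecules. At the top, the saddle point of step 1, 42.5 kcal/mol above the starting molecules, is the highest point of this chain.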